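`C[S@@:6](=[O:3])[C@:7](C)(C=O)[CH3:2]`

The sulfur S6 carries a methyl group and the oxygen O3 and is bonded to C7, and C7 carries a formyl group and two methyl groups, of which one is C2 with its hydrogen H2, in the reaction as drawn: `C[S@@:6](=[O:3])[C@:7](C)(C=O)[CH3:2]>>C[S:6][OH:3].C[C:7](C=O)=[CH2:2]`. The step drawn here, read from left to right, is a sulfoxide syn elimination. The left side is a single molecule, an aldehyde that also holds the sulfoxide group, and C2 and O3 stand on the neighbouring atoms C7 and S6. The right side is two molecules. One is `C[S:6][OH:3]`, methanesulfenic acid, in which S6 bears a methyl group and a hydroxyl group built from O3 and the former H2. The other is `[CH2:2]=[C:7](C)C=O`, methacrolein, an unsaturated aldehyde. H2-O3 is the new bond. H2-C2 breaks and C7-S6 breaks. C2-C7 rises to a double bond, and the sulfur-oxygen bond, drawn double on the left, is drawn single on the right. For both reaction energies the reactant side's energy is taken off the product side's: a difference between the separate, relaxed molecules of the two sides; throughout this class one molecule becomes two; the geometries, the harmonic frequencies and the energies all come from one level, B3LYP-D3(BJ)/def2-SVP in the gas phase; free energies are for ideal gases at 298.15 K, each species at 1 atm. The correction of this step is -14.1 kcal/mol: its reaction energy is 8.5 kcal/mol in electronic energy and -5.6 kcal/mol in free energy. By itself the entropy term is -12.5 kcal/mol: each of the two products has translation and rotation of its own, where the one reactant had a single share; beside the entropy term stands -1.6 kcal/mol of zero-point energy and thermal enthalpy. Whatever the class, over 8,144 computed steps in which one molecule becomes two, the largest with 24 non-hydrogen atoms, the correction has a median of -15.1 kcal/mol, and four in five lie between -17.1 kcal/mol and -13.3 kcal/mol; a step of an unknown class can go by this: take 15.1 kcal/mol off its electronic reaction energy, give or take 2.0 kcal/mol. The margin is too narrow for some kinds of splitting, though, which take off about 18 kcal/mol. Counting this class alone, 93 steps give a median correction of -15.5 kcal/mol, four in five between -17.1 kcal/mol and -14.4 kcal/mol; the step told here stands over that range. To estimate the reaction energy in free energy of a further step of this class, take 15.5 kcal/mol off its electronic reaction energy and allow 1.6 kcal/mol, that range's farthest reach from its median; what the margin covers is the correction's spread, not the error of a reaction energy. Worked on this step, the rule by the count of molecules gives -6.6 kcal/mol; computed: -5.6 kcal/mol; 1.0 kcal/mol apart, inside the count's margin of 2.0 kcal/mol. The class's rule yields 8.5 kcal/mol less 15.5 kcal/mol, that is -7.0 kcal/mol, and leaves 1.4 kcal/mol to the computed -5.6 kcal/mol: inside the class's margin of 1.6 kcal/mol; of the two the rule by the count of molecules lands nearer; since the class's margin is the longer side of the class's range, a step beyond the end nearer the median can still lie inside that margin.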